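The discussion starts at the reactant end of the path, with the structure `CC(C)c1cc[n:2][c:7]([N:9]=[N+:5]=[N-:3])c1`. It is a pyridine ring carrying two substituents: an isopropyl group and, on C7, a chain of three nitrogen atoms. The ring carbon that bears the isopropyl group is bonded to none of the labelled atoms. C7 stands directly beside the ring nitrogen, N2. The chain runs from N9, which is bonded to C7, through N5, with a formal positive charge, to the terminal atom N3, with a formal negative charge. In this structure N2 and N3 share no bond. With the reacting atoms labelled, the change under discussion is drawn as `CC(C)c1cc[n:2][c:7]([N:9]=[N+:5]=[N-:3])c1>>CC(C)c1cc[n:2]2[c:7](c1)[n:9][n:5][n:3]2`. As drawn, from left to right, this step is an azide-tetrazole ring closure.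

Comparing the two sides of that drawing, one new bond appears: N2-N3 forms. N3 is thereby tied back to the ring nitrogen, so a ring closes through N2, C7, N9, N5 and N3. The structure at the product end, `CC(C)c1cc[n:2]2[n:3][n:5][n:9][c:7]2c1`, has a five-membered ring fused to the six-membered ring, and it still carries the isopropyl group. No bond breaks in the drawing. In the discussion below, the bond orders are of Wiberg's kind, in the IAO basis. Besides N2-N3, the calculation counts C7-N9 and N5-N3 among the bonds that change, going by their computed bond orders.

The drawing settles which atoms are involved, and it leaves several matters open. How many stages does the path have? Where along the stretch in which the bonds change does the transition state lie, and how high is it? What does the molecule look like there, and how do the two ends of the path compare in energy? Answers to these call for energies, and the level is B3LYP-D3(BJ)/def2-SVP in the gas phase and the energies are given in electronic energy, unless something else is named; a barrier is counted from the minimum at the reactant end of the path.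

On the count of stages, the path has a single stage. Where, then, does the transition state stand? The transition state comes at 47% of the stretch of the path in which the bonds change. Judged by how far the bond changes have come, the transition state is early. The pair of atoms to look at in the molecule is N2 and N3, the atoms of the new bond: at 47% of the stretch of the path in which the bonds change the electronic energy at B3LYP-D3(BJ)/def2-SVP in the gas phase is 20.3 kcal/mol above the minimum at the reactant end of the path, with N2-N3 at 1.99 Å (bond order 0.44). How high is the climb from the reactant end? For its height the calculation gives a barrier of 20.3 kcal/mol in electronic energy above the minimum at the reactant end of the path at B3LYP-D3(BJ)/def2-SVP in the gas phase. Right beside it stands a barrier of 19.8 kcal/mol in electronic energy above the minimum at the reactant end of the path at ωB97M-V/def2-TZVP//B3LYP-D3(BJ)/def2-SVP in the gas phase.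

At which position along the stretch has N2-N3 come to the middle of its change? N2-N3 is half changed at 60% of the stretch of the path in which the bonds change. Further on, the same two atoms are again the ones to look at: at 96% of the stretch of the path in which the bonds change the electronic energy at B3LYP-D3(BJ)/def2-SVP in the gas phase is 5.8 kcal/mol above the minimum at the reactant end of the path, with N2-N3 at 1.45 Å (bond order 1.08). At 96% of that stretch the path is not yet at its end: the energy there lies 4.8 kcal/mol above the minimum at the product end of the path. Last comes a reaction energy of 1.0 kcal/mol in electronic energy between the minima at the two ends of the path at B3LYP-D3(BJ)/def2-SVP in the gas phase. With the geometries unchanged, a better level, ωB97M-V/def2-TZVP, gives this step a reaction energy of -4.8 kcal/mol. In electronic energy the step is therefore downhill, not uphill.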